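The task is to follow the step `[CH:6]#[N+:5][NH-:7].C1C[C:3](=[O:9])C1>>C1C[C:3]2(C1)[NH:7][N:5]=[CH:6][O:9]2` along its computed path, from the reactant end to the product end, and to say where its transition state stands.

In the left partner, C6 carries one hydrogen and a triple bond to N5, and N5 bears the formal positive charge. N5 is joined to N7, which carries one hydrogen and the formal negative charge. This gives a chain of three atoms with C6 and N7 at its two ends and N5 in the middle. In the right partner, C3 is the carbonyl carbon. It carries O9 through a double bond, belongs to a ring of four carbon atoms and has a methylene group on each side.

As drawn, from left to right, this step is a 1,3-dipolar cycloaddition of a nitrile imine to a carbonyl group.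

Two bonds form: C6-O9 and N7-C3. O9-C3 drops to a single bond. C6-N5, drawn triple on the left, is drawn double on the right. The drawn product has a ring of five atoms beside the ring of four carbons, and the two rings share one atom. That shared atom is C3, which now carries both N7 and O9. The chain C6, N5, N7 stays whole inside the new ring, and O9 links its carbon end to C3. C6 and N7 each still carry their hydrogen.

Energies are given in electronic energy at B3LYP-D3(BJ)/def2-SVP in the gas phase, unless something else is named, and a barrier is counted from the complex of the two partners. Bond orders are Wiberg bond orders in the IAO basis and charges are IAO charges.

The atoms to watch are C6 with O9 and N7 with C3. At 4% of the stretch of the path in which the bonds change the electronic energy at B3LYP-D3(BJ)/def2-SVP in the gas phase is 7.8 kcal/mol above the complex of the two partners, with C6-O9 at 2.41 Å (bond order 0.05), N7-C3 at 2.50 Å (0.08).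

Where does the transition state lie? The transition state comes at 40% of the stretch of the path in which the bonds change.

How far have the bond changes come at that point? Judged by how far the bond changes have come, the transition state is early.

How high does the path reach? The calculation gives a 15.3 kcal/mol barrier in electronic energy above the complex of the two partners at B3LYP-D3(BJ)/def2-SVP in the gas phase, next to a 15.5 kcal/mol barrier in electronic energy above the complex of the two partners at ωB97M-V/def2-TZVP//B3LYP-D3(BJ)/def2-SVP in the gas phase. The path runs in one stage.

The atoms to look at next are again C6 with O9 and N7 with C3. At 50% of the stretch of the path in which the bonds change the electronic energy at B3LYP-D3(BJ)/def2-SVP in the gas phase is 13.8 kcal/mol above the complex of the two partners, with C6-O9 at 1.93 Å (bond order 0.41), N7-C3 at 2.07 Å (0.43).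

At 50% of that stretch the path is not yet at its end: the energy there lies 54.4 kcal/mol above the minimum at the product end of the path. The whole step comes out at a reaction energy of -40.6 kcal/mol in electronic energy between the minima at the two ends of the path at B3LYP-D3(BJ)/def2-SVP in the gas phase.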